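Before any number is quoted for this step, it is worth asking what the step is. The reactant `c1cncc([C:5]2=[CH:6][CH2:2][C:4](=[O:3])[CH2:8]2)c1` is a five-membered ring. In it the carbonyl carbon C4 bears O3 and sits between two methylene groups, C2 and C8. C2 is joined to the alkene carbon C6, C8 to the alkene carbon C5, and C5 carries a pyridyl ring. The products are `[O+:3]#[C-:4]` and `c1cncc([C:5]([CH:6]=[CH2:2])=[CH2:8])c1`. To get there, C2-C4 breaks and C8-C4 breaks. C2-C6 rises to a double bond, C5-C8 rises to a double bond and C4-O3 rises to a triple bond, while C6-C5 drops to a single bond.

How high is the saddle point between the ring and the two fragments? And does a single number answer that, or does the answer depend on which kind of energy is meant? A convention has to be fixed at the outset: barriers are counted from the reactant at its lowest located minimum; unless something else is named they are given in electronic energy, in the gas phase, at ωB97M-V/def2-TZVP//B3LYP-D3(BJ)/def2-SVP.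

Under that convention the calculation finds a barrier of 56.3 kcal/mol in electronic energy above the reactant at its lowest located minimum at ωB97M-V/def2-TZVP//B3LYP-D3(BJ)/def2-SVP in the gas phase.

What does the vibration of the nuclei do to this number? Zero-point energy is the vibrational energy that a molecule keeps even in its lowest vibrational state. With it included, the step has a barrier of 53.9 kcal/mol in electronic energy with zero-point energy above the reactant at its lowest located minimum at ωB97M-V/def2-TZVP//B3LYP-D3(BJ)/def2-SVP in the gas phase.

What comes with the thermal terms? The computed frequencies answer that going from electronic energy to enthalpy at B3LYP-D3(BJ)/def2-SVP in the gas phase lowers the barrier, counted from the reactant at its lowest located minimum, by 2.1 kcal/mol. The next quantity to ask for is the free energy, and the step then shows a barrier of 53.7 kcal/mol in free energy (harmonic, 1 atm) above the reactant at its lowest located minimum at ωB97M-V/def2-TZVP//B3LYP-D3(BJ)/def2-SVP in the gas phase.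

A sceptic asks next whether the soft vibrations are handled properly in the harmonic picture. Treated the other way, they leave a barrier of 53.6 kcal/mol in free energy (low modes after Grimme, 1 atm) above the reactant at its lowest located minimum at ωB97M-V/def2-TZVP//B3LYP-D3(BJ)/def2-SVP in the gas phase.

One question remains: what does the standard state do to a step that starts from one molecule? With the harmonic treatment kept, the saddle point stands at a barrier of 53.7 kcal/mol in free energy (harmonic, 1 M) above the reactant at its lowest located minimum at ωB97M-V/def2-TZVP//B3LYP-D3(BJ)/def2-SVP in the gas phase.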